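`COc1cccc[c:6]1[O:5]/[C:8](C)=[N:2]/C>>COc1cccc[c:6]1[N:2](C)[C:8](C)=[O:5]`

`CCC(=O)c1cccc[c:6]1[O:5]/[C:8](C)=[N:2]/C>>CCC(=O)c1cccc[c:6]1[N:2](C)[C:8](C)=[O:5]`

Taken from left to right as drawn, the one reaction is a Chapman rearrangement and so is the other.

The methoxy member and the propanoyl member share one core: a benzene ring with the reacting atoms attached at its carbon C6. On the left-hand side of each reaction stands an aryl imidate. C6 is bonded to O5, O5 is bonded to C8, and C8 is joined to N2 by a double bond. C8 bears a methyl group, and N2 bears another. On the right-hand side of each reaction stands a tertiary amide. C6 is now bonded to N2, N2 is bonded to C8, and O5 is the carbonyl oxygen on C8. In both members the new bond is C6-N2, and C6-O5 is lost. O5-C8 rises to a double bond, and C8-N2 drops to a single bond.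

The one group that is changed stands on the ring carbon next to C6. In the methoxy member it is a methoxy group, attached to the ring through its oxygen. In the propanoyl member it is a propanoyl group, attached to the ring through its carbonyl carbon. The group has this place on both sides of each reaction: it stands on none of the atoms whose bonds change, and it is a direct neighbour of C6.

A reaction energy is, for both members, the difference between the reactant and the product, each at its lowest located minimum, left-hand side subtracted from right-hand side; gas phase and electronic energy are common to the four reaction energies; at neither level is a structure relaxed again: reactants and products stand as optimised at B3LYP-D3(BJ)/def2-SVP; which member has the lower, that is the more negative, reaction energy is said only for differences above 1.0 kcal/mol.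

The reaction energies at B3LYP-D3(BJ)/def2-SVP are -23.0 kcal/mol (the methoxy member) and -19.5 kcal/mol (the propanoyl member); the two differ by 3.5 kcal/mol, with the methoxy member the lower.

The methoxy member has a reaction energy of -21.3 kcal/mol at ωB97M-V/def2-TZVP, the propanoyl member one of -18.9 kcal/mol: the methoxy member is lower in reaction energy by 2.4 kcal/mol.

The difference, the propanoyl member's reaction energy less the methoxy member's, is what a formal exchange would cost or give: the propanoyl member's reaction forwards together with the methoxy member's backwards.

Putting ωB97M-V/def2-TZVP in place of B3LYP-D3(BJ)/def2-SVP shifts the methoxy member's reaction energy by +1.7 kcal/mol and the propanoyl member's by +0.6 kcal/mol; with its sign, the difference is +3.5 kcal/mol before and +2.4 kcal/mol after the change, 1.1 kcal/mol apart.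

In this class, where 178 pairs of 132 reactions are counted, a reaction energy shifts by 1.3 kcal/mol in the median, a difference by 0.5 kcal/mol (sizes only); eight in ten differences change by 0.9 kcal/mol at most; for the 67 pairs that can be ranked at B3LYP-D3(BJ)/def2-SVP, the ranking at ωB97M-V/def2-TZVP is the same in 48, reversed in none and too close to call in 19; this pair is part of that count.

For one more pair from the class, the difference at B3LYP-D3(BJ)/def2-SVP serves as the estimate at ωB97M-V/def2-TZVP, to within 0.9 kcal/mol eight times out of ten; the ranking is kept in 48 of 67 ranked pairs; the 0.5 kcal/mol of a difference compares with 1.3 kcal/mol for a reaction energy on its own: at least double; the counts compare one setting with the other and give no verdict on either level.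

Carried over unchanged, this pair's difference would be off by 1.1 kcal/mol, outside the 0.9 kcal/mol allowed; and the methoxy member keeps the lower reaction energy from B3LYP-D3(BJ)/def2-SVP to ωB97M-V/def2-TZVP.

How often such an estimate holds was counted on some computed cases of the class; for further cases it may hold less often.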